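Reading `C[S@:1]([CH2:8][C:3](Cl)=[CH2:5])=[N:2]C(=O)C1CCC1>>C[S:1][N:2](C(=O)C1CCC1)[CH2:5][C:3](Cl)=[CH2:8]`, I look for the bonds that have to be made and broken: C5-N2 forms and C8-S1 breaks. As drawn, from left to right, this step is a [2,3] rearrangement of an allyl sulfilimine to an N-allyl sulfenamide.

On the left, sulfur S1 carries a methyl group, the chlorine-bearing chain through C8, and a double bond to N2, and N2 carries the cyclobutane carbonyl group. On the right, S1 keeps its methyl group and is joined to N2 by a single bond, and N2 holds the chain through C5. The chain also trades its double bond: C5-C3 drops to a single bond and C3-C8 rises to a double bond, with the chlorine staying on C3. The end that was a bare methylene is now the end on nitrogen.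

How high is the barrier for this step? How much does that number depend on the level it is read at? And what does the reaction energy look like at each level? The saddle point and the minima on both sides were optimised at B3LYP-D3(BJ)/def2-SVP, and every other level here is a single point on those structures. Unless the sentence names something else, read every energy as electronic energy at B3LYP-D3(BJ)/def2-SVP in the gas phase and every barrier as measured from the reactant at its lowest located minimum.

At the geometry's own level, the step has a barrier of 15.7 kcal/mol in electronic energy above the reactant at its lowest located minimum at B3LYP-D3(BJ)/def2-SVP in the gas phase. Swap the basis set and the calculation shows a barrier of 15.8 kcal/mol in electronic energy above the reactant at its lowest located minimum at B3LYP-D3(BJ)/6-31G(d)//B3LYP-D3(BJ)/def2-SVP in the gas phase. Another functional on the original basis set brings a barrier of 18.8 kcal/mol in electronic energy above the reactant at its lowest located minimum at PBE0-D3(BJ)/def2-SVP//B3LYP-D3(BJ)/def2-SVP in the gas phase. Next in line stands a barrier of 21.9 kcal/mol in electronic energy above the reactant at its lowest located minimum at PBE0-D3(BJ)/def2-TZVP//B3LYP-D3(BJ)/def2-SVP in the gas phase. The remaining level brings a barrier of 24.8 kcal/mol in electronic energy above the reactant at its lowest located minimum at ωB97X-D/def2-TZVP//B3LYP-D3(BJ)/def2-SVP in the gas phase.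

Now the product side of the step. The geometry's own level has a -27.4 kcal/mol reaction energy in electronic energy between the reactant and the product, each at its lowest located minimum at B3LYP-D3(BJ)/def2-SVP in the gas phase. With the basis set swapped, the step shows a -24.5 kcal/mol reaction energy in electronic energy between the reactant and the product, each at its lowest located minimum at B3LYP-D3(BJ)/6-31G(d)//B3LYP-D3(BJ)/def2-SVP in the gas phase. The second functional brings a -27.2 kcal/mol reaction energy in electronic energy between the reactant and the product, each at its lowest located minimum at PBE0-D3(BJ)/def2-SVP//B3LYP-D3(BJ)/def2-SVP in the gas phase, and its other basis set brings a -17.9 kcal/mol reaction energy in electronic energy between the reactant and the product, each at its lowest located minimum at PBE0-D3(BJ)/def2-TZVP//B3LYP-D3(BJ)/def2-SVP in the gas phase. The remaining level has a -20.3 kcal/mol reaction energy in electronic energy between the reactant and the product, each at its lowest located minimum at ωB97X-D/def2-TZVP//B3LYP-D3(BJ)/def2-SVP in the gas phase.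

How far does each barrier stand from the one at the geometry's own level? Take the swapped basis set to begin with. From B3LYP-D3(BJ)/def2-SVP to B3LYP-D3(BJ)/6-31G(d)//B3LYP-D3(BJ)/def2-SVP the barrier, counted from the reactant at its lowest located minimum, moves by 0.1 kcal/mol: the two values count as about the same; both barriers are in electronic energy in the gas phase. Then comes the second functional on the original basis set. From B3LYP-D3(BJ)/def2-SVP to PBE0-D3(BJ)/def2-SVP//B3LYP-D3(BJ)/def2-SVP the barrier, counted from the reactant at its lowest located minimum, rises by 3.1 kcal/mol; both barriers are in electronic energy in the gas phase. Its other basis set is next. From B3LYP-D3(BJ)/def2-SVP to PBE0-D3(BJ)/def2-TZVP//B3LYP-D3(BJ)/def2-SVP the barrier, counted from the reactant at its lowest located minimum, rises by 6.2 kcal/mol; both barriers are in electronic energy in the gas phase. One level remains. From B3LYP-D3(BJ)/def2-SVP to ωB97X-D/def2-TZVP//B3LYP-D3(BJ)/def2-SVP the barrier, counted from the reactant at its lowest located minimum, rises by 9.1 kcal/mol; both barriers are in electronic energy in the gas phase.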